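`CC(N)(C#N)[C:5](O)=[O:6].[H][H]`

Study note, this step. C5 is a carboxyl carbon: it has a double bond to O6, a single bond to a hydroxyl oxygen, and a single bond to a carbon neighbour. That neighbour carries a methyl group, an amino group and a cyano group, and it bears no hydrogen. O6 is bonded to C5 alone. The other molecule is plain dihydrogen, Ha bonded to Hb, with nothing else on either atom. Both molecules are neutral as drawn. The reaction as drawn is `CC(N)(C#N)[C:5](O)=[O:6].[H][H]>>CC(N)(C#N)[CH:5](O)[OH:6]`. A class means here the same pattern of bonds that form, break or change their order, between the same elements; its members are steps of two public data sets, computed anew.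

Now the step itself, reading across the arrow. The two hydrogens come from one molecule, and they end up on two atoms that are bonded to each other, the two ends of the carbonyl double bond. Ha-Hb breaks. Hb goes to the carbon, and C5-Hb is a new bond. Ha goes to the oxygen, and O6-Ha is a new bond. C5-O6 drops to a single bond. At the saddle point, the reacting atoms C5, O6, Ha and Hb form a ring of four atoms.

The hydroxyl group on C5 is a spectator here, and so are the methyl, amino and cyano groups on the neighbouring carbon: each of them stands in the product exactly as it stood in the acid. In the product, `CC(N)(C#N)[CH:5](O)[OH:6]`, C5 has four neighbours where the acid gave it three: Hb, two hydroxyl oxygens and the same carbon neighbour. O6 now bears Ha and has become a hydroxyl oxygen.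

Both barriers are electronic energies in the gas phase, counted from the separated molecules, on geometries from B3LYP-D3(BJ)/def2-SVP. 69.2 kcal/mol at B3LYP/def2-SVP, 66.8 kcal/mol at B3LYP-D3(BJ)/def2-SVP: this step's barrier moves by -2.4 kcal/mol between the two. Its class, 44 steps computed alike, has a median of -2.2 kcal/mol for that change, with eight of ten from -2.7 kcal/mol to -1.7 kcal/mol: this step lies inside that span. For a next step of this class computed alike: add the class's median to the barrier at B3LYP/def2-SVP and allow for 0.5 kcal/mol: in eight of ten or more of these steps the sum lay that near the barrier at B3LYP-D3(BJ)/def2-SVP. For this step the sum is 67.0 kcal/mol and the barrier at B3LYP-D3(BJ)/def2-SVP 66.8 kcal/mol: 0.2 kcal/mol apart, within the allowance; taken as it is, the barrier at B3LYP/def2-SVP misses that at B3LYP-D3(BJ)/def2-SVP by 2.4 kcal/mol; this step is itself among the 44 steps counted.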